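`O=[C:3]=[CH:9]F.FC[CH:2]=[O:6]>>O=[C:3]1[C@H:9](F)[C@H:2](CF)[O:6]1`

`C[CH:9]=[C:3]=O.FC[CH:2]=[O:6]>>C[C@H:9]1[C:3](=O)[O:6][C@H:2]1CF`

Each of the two reactions drawn here, read from left to right, is a [2+2] cycloaddition of a ketene with a carbonyl compound to a beta-lactone.

The single change between the two structures is the group on C9 of the ketene: a fluorine atom in the fluoro member, a methyl group in the methyl member. That group stands directly on a reacting atom, one that gains a bond. In each ketene, C9 is double-bonded to C3, and C3 is double-bonded to its own oxygen. The partner in both members is the same aldehyde, fluoroacetaldehyde: C2 is double-bonded to O6 and carries a fluoromethyl group. Two new bonds form in each reaction: C9-C2 joins carbon to carbon, and C3-O6 joins the ketene carbon to the aldehyde oxygen. C9-C3 drops to a single bond, and C2-O6 drops to a single bond; no bond breaks outright. Each product is a beta-lactone with a four-membered ring. C3 is its carbonyl carbon, and C2 holds the fluoromethyl group.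

The geometries come from B3LYP-D3(BJ)/def2-SVP for both levels; two barriers that lie 1.0 kcal/mol or less apart count as too close to call; for either member a barrier is the height above the separated molecules; every barrier below is an electronic energy in the gas phase.

The fluoro member comes to a barrier of 8.7 kcal/mol at B3LYP-D3(BJ)/def2-SVP, the methyl member to one of 18.7 kcal/mol: the fluoro member has the lower barrier, by 10.0 kcal/mol.

The barriers at ωB97M-V/def2-TZVP are 12.6 kcal/mol for the fluoro member and 22.2 kcal/mol for the methyl member; the fluoro member's is the lower by 9.6 kcal/mol.

Going from B3LYP-D3(BJ)/def2-SVP to ωB97M-V/def2-TZVP, the barrier of the fluoro member moves by +3.9 kcal/mol, that of the methyl member by +3.5 kcal/mol; the methyl member's barrier less the fluoro member's makes a gap of +10.0 kcal/mol before the change and of +9.6 kcal/mol after, a move of 0.4 kcal/mol.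

For the 461 pairs counted in this class, which 357 reactions make up, a barrier's move has a median size of 4.7 kcal/mol, a gap's move one of 0.7 kcal/mol, and eight of ten gaps move by no more than 1.5 kcal/mol; the order that is called at B3LYP-D3(BJ)/def2-SVP, in 338 pairs, stands at ωB97M-V/def2-TZVP in 306, is turned round in 4 and is too close to call in 28; this pair is among those counted.

Turning to a further pair of the class, the gap at ωB97M-V/def2-TZVP is estimated as the gap at B3LYP-D3(BJ)/def2-SVP, plus or minus 1.5 kcal/mol in eight cases of ten; a single barrier is another matter: its median move, 4.7 kcal/mol, is at least twice the gap's, 0.7 kcal/mol; these numbers are on the change of level alone, not on how true either level is.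

This pair's own move of the gap, 0.4 kcal/mol, lies within the 1.5 kcal/mol that covers eight cases of ten; and the order stands: the lower barrier is the fluoro member's at B3LYP-D3(BJ)/def2-SVP and at ωB97M-V/def2-TZVP.

How often such an estimate holds was counted on some computed cases of the class; for further cases it may hold less often.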